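Start with the alkene, `C/[CH:9]=[CH:6]/CC#N`. It is internal and trans, and each olefinic carbon has one hydrogen and one carbon group on it. C9 carries a methyl group. C6 carries a cyanomethyl group. The methylene of that group sits next to C6, and the cyano group stands on the methylene, off the reacting atoms. The other partner is `[N-:2]=[N+:5]=[O:7]`, a chain of three atoms with N5 in the middle, N2 at one end and O7 at the other. As drawn, N2 has the formal negative charge, N5 the formal positive charge, and O7 none.

The two ends of that chain add across the two olefinic carbons, and those two carbons are different. That makes a fork with two orientations. Path 1 is drawn as `[N-:2]=[N+:5]=[O:7].C/[CH:9]=[CH:6]/CC#N>>C[C@@H:9]1[O:7][N:5]=[N:2][C@H:6]1CC#N`. Here O7-C9 forms and N2-C6 forms. The product is `C[C@@H]1ON=N[C@H]1CC#N`, with oxygen on the methyl-bearing carbon and nitrogen on the cyanomethyl-bearing carbon. Path 2 is the opposite orientation, drawn as `[N-:2]=[N+:5]=[O:7].C/[CH:9]=[CH:6]/CC#N>>C[C@H:9]1[N:2]=[N:5][O:7][C@@H:6]1CC#N`. Here O7-C6 forms and N2-C9 forms. The product is `C[C@H:9]1[N:2]=[N:5][O:7][C@@H:6]1CC#N`, with oxygen on the cyanomethyl-bearing carbon and nitrogen on the methyl-bearing carbon. Both products are five-membered rings built from the same atoms: C9, C6, O7, N5 and N2. As drawn, O7-N5 drops to a single bond on both paths, and C9-C6 drops to a single bond as well.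

The forecaster reasoned that N2 would be the nucleophilic end of the chain and O7 the electrophilic end, which is probably mistaken: in nitrous oxide the oxygen is usually the nucleophilic end and the terminal nitrogen the electrophilic one. It argued that the methyl group on C9 would push density toward C6 and leave C9 as the carbon a nucleophile would prefer. It reasoned that the cyanomethyl group on C6 would mark C9 as that partner too. Both effects should point the same way. On the forecaster's view of the chain, N2 should therefore bond to C9 and O7 to C6. The forecaster expected that path 2 would have the lower barrier.

Unless something else is named, barriers are counted from the separated molecules and given in electronic energy, in the gas phase, at ωB97M-V/def2-TZVP//B3LYP-D3(BJ)/def2-SVP. As for the barriers, the blind forecast that path 2 would have the lower barrier does not hold: the barrier in electronic energy above the separated molecules at ωB97M-V/def2-TZVP//B3LYP-D3(BJ)/def2-SVP in the gas phase on path 1, 29.3 kcal/mol, and that on path 2, 30.2 kcal/mol, are about the same.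

Side by side, the barrier in electronic energy above the separated molecules at ωB97M-V/def2-TZVP//B3LYP-D3(BJ)/def2-SVP in the gas phase of path 2 and that of path 1 lie 0.9 kcal/mol apart, which counts as about the same. Path 1 and path 2 lie too close to name a winner.

Turning to the two ring products, the reaction energy in electronic energy between the separate, relaxed molecules of the two sides at ωB97M-V/def2-TZVP//B3LYP-D3(BJ)/def2-SVP in the gas phase on path 1, -12.6 kcal/mol, and that on path 2, -13.2 kcal/mol, are about the same.

Now the saddle points. At each one the reacting atoms form a ring of five atoms. The next question is how far the new bonds have come there. The bond orders are of Wiberg's kind, in the IAO basis, at B3LYP-D3(BJ)/def2-SVP.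

Take path 1, with oxygen reaching the methyl-bearing carbon. There, O7-C9 stands at 36% of its change in bond order at the transition state of path 1, and N2-C6 stands at 45% of its change in bond order.

On path 2 the bonds to ask about are O7-C6 and N2-C9. In the calculation, O7-C6 stands at 35% of its change in bond order at the transition state of path 2, and N2-C9 stands at 45% of its change in bond order.

The two paths are about the same in the mean share of their change in bond order that the two forming bonds have made and the synchronicity, all at the transition state. What differs between the two saddle points is the carbon each end of the chain is reaching: on path 1 O7 meets C9 and N2 meets C6, on path 2 O7 meets C6 and N2 meets C9.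

One last look goes to the barriers from the method that supplied the geometries. The calculation there comes to a barrier on path 1 of 23.8 kcal/mol in electronic energy above the separated molecules at B3LYP-D3(BJ)/def2-SVP in the gas phase. Next to it stands a barrier on path 2 of 24.8 kcal/mol in electronic energy above the separated molecules at B3LYP-D3(BJ)/def2-SVP in the gas phase.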